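You have two structures in front of you and nothing but the drawings. The forecaster pictured a single cyclic arrangement of four atoms. It reasoned that the ethyl carbon would sit between the oxygen that gives it up and the alkyne carbon that receives it.

Here are the drawings: the reactants are `C[CH2:4][O:7]N` and `N[C:1]#[CH:2]`, and the product is `C[CH2:4]/[CH:2]=[C:1](/N)[O:7]N`. What has to change between these pictures? C4-C2 forms, O7-C1 forms, and C4-O7 breaks. The reacting atoms C1, C2, C4 and O7 make up a ring of four atoms at the transition state.

How high did the forecaster set the barrier? The forecaster argued that the amino group of the alkyne partner would push electron density onto C2 and leave C1 ready to accept oxygen. It reasoned that the polarity of the two partners should therefore suit the exchange. Even so, the forecaster thought that a four-membered ring with a migrating saturated carbon would be costly, and that alkyl groups should be poor bridging partners. It expected a high barrier on these two counts.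

Where did it place the transition state? The forecaster reasoned that the product should lie below the reactants, since a new carbon-carbon single bond replaces a pi bond. It concluded that the transition state would be neither early nor late, that is, central.

And the two lengths? The forecaster expected C4-O7 to be stretched at that point but not yet long. It expected C4-C2 to be still long, since the making of a carbon-carbon bond to an alkyl carbon should come after the loosening of the weaker carbon-oxygen bond.

Now the calculation, geometry first. The saddle point shows 2.57 Å for C4-C2 and 1.48 Å for O7-C1 and 1.99 Å for C4-O7 at the transition state. A word on terms before you read any bond order: by bond order is meant the Wiberg bond order in the IAO basis, by charge the IAO charge, at B3LYP-D3(BJ)/def2-SVP on the data set's geometries. The calculation gives a C4-C2 bond order of 0.36 at the transition state and a C4-O7 bond order of 0.38. For the third bond it gives an O7-C1 bond order of 0.79. How far has each bond come? On the carbon-carbon bond: C4-C2 has made 35% of its change in bond order. On the two bonds to oxygen: O7-C1 has made 80% of its change in bond order, and C4-O7 has made 61% of its change in bond order. Over the set: on average the three forming and breaking bonds stand at 59% of their change in bond order. The charges at the two alkyne carbons come out as 0.17 e on C1 and -0.52 e on C2.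

Now you need energies, and with them a convention: the level is B3LYP-D3/TZVP in the gas phase and the energies are given in electronic energy, unless something else is named; a barrier is counted from the separate reactants, each as the data set optimised it on its own. The saddle point and the energies, at B3LYP-D3/TZVP, come from the RGD1 data set, which assigned the saddle point to this reaction with a trained classifier and reports no path followed from it at a DFT level; ours, on the data set's geometries, are the bond orders and charges, at B3LYP-D3(BJ)/def2-SVP. For the forward direction the calculation gives a barrier of 63.5 kcal/mol in electronic energy at B3LYP-D3/TZVP in the gas phase (above the separate reactants, each as the data set optimised it on its own). For the balance of the two sides it gives a -46.1 kcal/mol reaction energy in electronic energy at B3LYP-D3/TZVP in the gas phase (between the molecules of the two sides, each as the data set optimised it on its own). For the way back it gives a 109.5 kcal/mol reverse barrier in electronic energy at B3LYP-D3/TZVP in the gas phase (above the product as the data set optimised it on its own).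

That leaves the verdicts, item by item. On the barrier: the blind forecast of 45.0 kcal/mol for the barrier in electronic energy at B3LYP-D3/TZVP in the gas phase (above the separate reactants, each as the data set optimised it on its own) was 18.5 kcal/mol too low. On the position of the saddle point: the blind forecast that the transition state would be central holds: the saddle point is central. On the forming carbon-carbon bond: the blind forecast of 2.20 Å for C4-C2 at the transition state was 0.37 Å too short. On the breaking carbon-oxygen bond: the forecast of 1.95 Å for C4-O7 was 0.04 Å too short, which counts as a hit.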